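Here is the reaction on the board: `c1csc([C:6]#[N+:5][O-:1])c1.CC[C:9](C)=[S:7]>>CC[C@:9]1(C)[O:1][N:5]=[C:6](c2cccs2)[S:7]1`. Start with what sits on the reacting atoms. C6 carries a thiophene ring and is bonded to N5, and N5 in turn bears O1. As drawn, N5 has a formal positive charge and O1 a formal negative one. On the other molecule, C9 carries a methyl group and an ethyl group and is double-bonded to S7. Partner A is `[O-:1][N+:5]#[C:6]c1cccs1`, which bears O1, N5 and C6, and partner B is `CC[C:9](C)=[S:7]`, which bears S7 and C9. As drawn, from left to right, this step is a 1,3-dipolar cycloaddition of a nitrile oxide to a thiocarbonyl group.

What has to happen? C6-S7 and O1-C9 are the two new bonds, and they close a five-membered ring of O1, N5, C6, S7 and C9. S7-C9 drops to a single bond. C6-N5, drawn triple on the left, is drawn double on the right. No bond breaks as drawn. That leaves you with several open questions. How far has each new bond come at the saddle point? Which partner gives electrons? What does it cost to bend each partner into shape? How high is the barrier, and where does the step end?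

Go to the saddle point, where the reacting atoms form a ring of five. The optimised structure has lengths of 2.48 Å for C6-S7 and 2.29 Å for O1-C9 at the transition state. For comparison, the finished ring has a C6-S7 distance of 1.78 Å at the product end of the path and an O1-C9 distance of 1.44 Å.

Distances alone give you no measure of progress, so we need a definition: by bond order is meant the Wiberg bond order in the IAO basis, by charge the IAO charge, at B3LYP-D3(BJ)/def2-SVP. The saddle point has a C6-S7 bond order of 0.26 at the transition state and an O1-C9 bond order of 0.22. And the old bonds? There the structure shows a C6-N5 bond order of 2.09, an S7-C9 bond order of 1.58 and an O1-N5 bond order of 1.39.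

How far along are the new bonds? C6-S7 has made 25% of its change in bond order, and O1-C9 has made 23% of its change in bond order. Does one of them stand ahead? C6-S7 and O1-C9 are about equally far along at the transition state. And where does this point lie on the path? The transition state is early, and along the path the bonds change in one stage.

Now, who gives electrons? Look at the frontier orbitals: the gap from the HOMO of partner B to the LUMO of partner A at B3LYP-D3(BJ)/def2-SVP, 4.1 eV, is smaller than the gap from the HOMO of partner A to the LUMO of partner B at B3LYP-D3(BJ)/def2-SVP, 4.5 eV. The charges on the partners are a net charge of 0.02 e on partner A at the transition state and a net charge of -0.02 e on partner B at the transition state.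

Next come the energies, so let us fix the convention: what follows is free energy (low modes after Grimme, 1 M) at ωB97M-V/def2-TZVP on geometries from B3LYP-D3(BJ)/def2-SVP in the gas phase, with each barrier counted from the complex of the two partners, wherever nothing else is named. What does the bending cost? The electronic distortion energy of partner A at B3LYP-D3(BJ)/def2-SVP in the gas phase, 13.6 kcal/mol, is larger than that of partner B, 2.9 kcal/mol. Against that bill stands an electronic interaction energy of -16.6 kcal/mol between the two distorted partners at the transition state at B3LYP-D3(BJ)/def2-SVP in the gas phase.

How high is the barrier, then? The calculation gives a 10.8 kcal/mol barrier in free energy (low modes after Grimme, 1 M) above the complex of the two partners at ωB97M-V/def2-TZVP//B3LYP-D3(BJ)/def2-SVP in the gas phase. And where does the step end? It closes with a reaction energy that comes to -38.6 kcal/mol in free energy (low modes after Grimme, 1 M) between the minima at the two ends of the path at ωB97M-V/def2-TZVP//B3LYP-D3(BJ)/def2-SVP in the gas phase.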